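At one end of the path I have `C[C:8](/[CH:2]=[C:1](/c1cccc(C(F)(F)F)c1)[CH:3]=[CH2:7])=[C:5]=O`, at the other end `C[C:8]1=[CH:2][C:1](c2cccc(C(F)(F)F)c2)=[CH:3][CH2:7][C:5]1=O`: what kind of step joins them?

As drawn, from left to right, this step is a six-electron ring closure of a dienylketene to a cyclohexa-2,4-dienone.

Start at the reactant end of the path and read the chain atom by atom. C7 is a methylene end, double-bonded to C3. C3 is joined to C1, and C1 carries the benzene ring with the trifluoromethyl group. C1 is double-bonded to C2, which bears one hydrogen. C2 is joined to C8, and C8 carries a methyl group. C8 is double-bonded to C5, and C5 is double-bonded to oxygen, so the chain ends in a ketene unit.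

Now read the other structure in the same way. C5 and C7 are bonded there, so a ring of six atoms closes: C5, C8, C2, C1, C3 and C7. As drawn, one bond forms, C5-C7, and none breaks. C8-C2 rises to a double bond. C1-C3 rises to a double bond. C5-C8 drops to a single bond. C2-C1 drops to a single bond. C3-C7 drops to a single bond. C5 is now a ring carbonyl carbon, and C7 is a ring methylene beside it. C1 still carries the benzene ring, and C8 still carries the methyl group.

The drawn structures fix the bonds, and the path comes next. Two things settle how its numbers read. By bond order is meant the Wiberg bond order in the IAO basis. Unless something else is named, an energy here is an electronic energy at B3LYP-D3(BJ)/def2-SVP in the gas phase, and a barrier is counted from the minimum at the reactant end of the path. The path has a single stage.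

The atoms to look at are C5 and C7, the pair of the new bond: at 6% of the stretch of the path in which the bonds change the electronic energy at B3LYP-D3(BJ)/def2-SVP in the gas phase is 3.5 kcal/mol above the minimum at the reactant end of the path, with C5-C7 at 2.56 Å (bond order 0.08).

Where does the transition state lie? The transition state comes at 38% of the stretch of the path in which the bonds change, and judged by how far the bond changes have come, the transition state is early.

How high does it stand? The calculation gives a 6.4 kcal/mol barrier in electronic energy above the minimum at the reactant end of the path at B3LYP-D3(BJ)/def2-SVP in the gas phase. Beside it stands a 10.1 kcal/mol barrier in electronic energy above the minimum at the reactant end of the path at ωB97M-V/def2-TZVP//B3LYP-D3(BJ)/def2-SVP in the gas phase.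

Now turn to C5-C7 at that transition state: at 38% of the stretch of the path in which the bonds change the electronic energy at B3LYP-D3(BJ)/def2-SVP in the gas phase is 6.4 kcal/mol above the minimum at the reactant end of the path, with C5-C7 at 2.23 Å (bond order 0.26).

The point at 38% of that stretch is not the path's end: its energy stands 39.2 kcal/mol above the minimum at the product end of the path. The step as a whole has a -32.8 kcal/mol reaction energy in electronic energy between the minima at the two ends of the path at B3LYP-D3(BJ)/def2-SVP in the gas phase.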